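Trifluoromethyl member: `C/[C:2](=[CH:1]/[C:9](C(F)(F)F)=[O:4])[O:7][Si:6](C)(C)C>>C[C:2](/[CH:1]=[C:9](/C(F)(F)F)[O:4][Si:6](C)(C)C)=[O:7]`. Cyanomethyl member: `C/[C:2](=[CH:1]/[C:9](CC#N)=[O:4])[O:7][Si:6](C)(C)C>>C[C:2](/[CH:1]=[C:9](/CC#N)[O:4][Si:6](C)(C)C)=[O:7]`. Taken from left to right as drawn, the one reaction is a 1,5-shift of a silyl group between the two oxygens of a silyl enol ether of a 1,3-dicarbonyl compound and so is the other.

One thing separates the two: the group on C9. It is a trifluoromethyl group in the trifluoromethyl member and a cyanomethyl group in the cyanomethyl member, where a methylene carbon stands between C9 and the cyano group. The rest of this note goes for both members. Left-hand side: the silyl group is on O7, O7 is on C2, C2 is double-bonded to C1, and O4 is a ketone oxygen on C9. Right-hand side: the silyl group is on O4, and O7 is a ketone oxygen on C2. So the right-hand side has O4-Si6, which the left-hand side lacks, and O7-Si6 is gone. In the chain, C2-O7 rises to a double bond and C9-C1 rises to a double bond. C1-C2 drops to a single bond, and O4-C9 drops to a single bond. Now the place of the varied group, the same on each side. It sits directly on C9, an atom whose bonds change, to O4 and to C1. O4, the oxygen bonded to Si6 on the right-hand side, is next to C9. O7 lies further off, past C1 and C2.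

Structures are not part of the comparison: reactants and products are those optimised at B3LYP-D3(BJ)/def2-SVP for both levels; lower means further towards the negative; at 1.0 kcal/mol or less apart, two reaction energies are too close to call; one definition serves both members: right-hand side less left-hand side, taken between the reactant and the product, each at its lowest located minimum; the four reaction energies are electronic energies, computed for the gas phase. The trifluoromethyl member has a reaction energy of -1.7 kcal/mol at M06-2X/def2-TZVP, the cyanomethyl member one of 2.3 kcal/mol; the trifluoromethyl member's reaction energy is the lower of the two, by 4.0 kcal/mol. The trifluoromethyl member's reaction energy at ωB97M-V/def2-TZVP amounts to -1.5 kcal/mol, the cyanomethyl member's to 1.7 kcal/mol; the two differ by 3.2 kcal/mol, with the trifluoromethyl member the lower. The difference, the cyanomethyl member's reaction energy less the trifluoromethyl member's, is what a formal exchange would cost or give: the cyanomethyl member's reaction forwards together with the trifluoromethyl member's backwards. On going from M06-2X/def2-TZVP to ωB97M-V/def2-TZVP the reaction energy of the trifluoromethyl member shifts by +0.2 kcal/mol, the one of the cyanomethyl member by -0.6 kcal/mol; the difference was +4.0 kcal/mol and becomes +3.2 kcal/mol: a change of 0.8 kcal/mol. The count for this class covers 41 pairs built from 50 reactions: a pair's difference changes by a median of 0.1 kcal/mol, against 0.1 kcal/mol for a reaction energy alone, both as sizes; in eight pairs out of ten the change is 0.2 kcal/mol or less; for the 10 pairs that can be ranked at M06-2X/def2-TZVP, the ranking at ωB97M-V/def2-TZVP is the same in 9, reversed in none and too close to call in 1; that count includes this pair. For a pair of the class that was not counted, take the difference as it stands at M06-2X/def2-TZVP and use that value at ωB97M-V/def2-TZVP: eight pairs out of ten stay within 0.2 kcal/mol; of the 10 ranked pairs the ranking survives in 9; single reaction energies are shifted no more than differences in this class: 0.1 kcal/mol against 0.1 kcal/mol in the median; the counts compare one setting with the other and give no verdict on either level. This pair's own difference changes by 0.8 kcal/mol between the two settings, outside the rule's 0.2 kcal/mol; and the trifluoromethyl member keeps the lower reaction energy from M06-2X/def2-TZVP to ωB97M-V/def2-TZVP.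

How often such an estimate holds was counted on some computed cases of the class; for further cases it may hold less often.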